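Which bonds have to be made and broken in `O=[C:8]=[C:7](F)F.CO[C:4]#[CH:3]>>CO[C:4]1=[CH:3][C:8](=O)[C:7]1(F)F`?

The step drawn here, read from left to right, is a [2+2] cycloaddition of a ketene with an alkyne to a cyclobutenone.

The bonds to make are C7-C4, joining the carbon that bears the two fluorines to the alkyne carbon that bears the methoxy group, and C8-C3, joining the carbonyl carbon of the ketene to the alkyne carbon that bears the hydrogen. No bond is broken outright: C7-C8 drops to a single bond, and C3-C4, a triple bond in the alkyne, is a double bond in the product. On the left stand two molecules. One is difluoroketene, `O=[C:8]=[C:7](F)F`, in which C8 is double-bonded to both C7 and oxygen. The other is methoxyacetylene, `[CH:3]#[C:4]OC`, a terminal alkyne. On the right stands a single molecule, `CO[C:4]1=[CH:3][C:8](=O)[C:7]1(F)F`, whose four-membered ring consists of C7, C4, C3 and C8.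

A reaction energy is the difference between the separate, relaxed molecules of the two sides; the geometries come from B3LYP-D3(BJ)/def2-SVP and stay the same at both levels; electronic energies in the gas phase are used throughout. For this step the calculation gives a reaction energy of -86.3 kcal/mol at B3LYP-D3(BJ)/def2-SVP and of -80.7 kcal/mol at B3LYP-D3(BJ)/def2-TZVP; the shift is +5.6 kcal/mol. Within the class, over 76 counted steps, the same change of level shifts the reaction energy by +7.1 kcal/mol in the median, by +5.9 kcal/mol to +8.0 kcal/mol in eight of ten; among those counted, this step lies under that span. Given a further step of the class, add 7.1 kcal/mol to the value at B3LYP-D3(BJ)/def2-SVP, and the result estimates that step's reaction energy at B3LYP-D3(BJ)/def2-TZVP; 1.2 kcal/mol is the margin, that span's farthest reach from its median; what the margin covers is the shift's spread among the counted steps, not the error of either level. For this step the rule yields -86.3 kcal/mol plus 7.1 kcal/mol, that is -79.2 kcal/mol; at B3LYP-D3(BJ)/def2-TZVP the calculation gives -80.7 kcal/mol, a gap of 1.5 kcal/mol, outside the margin.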